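How does this step get from its two molecules to its product, and how high is its barrier?

Begin with the groups that sit on the reacting atoms as drawn: `O/[CH:5]=[CH:2]/O.N[CH:6]=[O:4]>>N[C@@H:6]1[O:4][C@@H:2](O)[C@@H:5]1O`. The bonds that change in this step: a carbon-carbon bond forms, a carbon-oxygen bond forms, a carbon-carbon double bond becomes a single bond and a carbon-oxygen double bond becomes a single bond; the members of its class, steps that start from two molecules, drawn from a public data set and recomputed here, share this pattern. Of a structure only the changing bonds, and which of them have an atom in common, decide on membership; 10 non-hydrogen atoms is the largest member's size.

The alkene, `O/[CH:5]=[CH:2]/O`, carries one hydroxyl group and one hydrogen on each of its two carbons, C5 and C2, and the two hydroxyl groups stand trans across the double bond. The other molecule is formamide, `N[CH:6]=[O:4]`: its carbon C6 bears an amino group and a hydrogen and holds O4 by a double bond, and O4 carries nothing further. Each end of the carbonyl group meets one alkene carbon. C6-C5 forms, between the formamide carbon and the alkene carbon C5. O4-C2 forms, between the carbonyl oxygen and the other alkene carbon. C2-C5 drops to a single bond. C6-O4 drops to a single bond. At the saddle point C6, C5, C2 and O4 form a ring of four atoms.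

The product, `N[C@@H:6]1[O:4][C@@H:2](O)[C@@H:5]1O`, is an oxetane, a saturated ring of three carbons and one oxygen. In it C6 bears the amino group, C2 and C5 bear a hydroxyl group each, and O4 is the ring oxygen between C6 and C2. All three ring carbons are drawn as stereocentres, and each carries one hydrogen.

One level throughout, B3LYP-D3(BJ)/def2-SVP, geometries and harmonic frequencies included; 298.15 K, ideal gases at 1 atm each; in this class two molecules meet at the saddle point; each barrier is taken from the separated molecules. A free energy of activation holds more than the electronic barrier: the changes in zero-point energy and thermal enthalpy, and the entropy change times minus the temperature. This step's barrier goes from 51.2 kcal/mol in electronic energy to 64.5 kcal/mol in free energy: by +13.3 kcal/mol. At the saddle point the two partners travel and tumble as one body; the free motion that is lost shows in the entropy term, +13.1 kcal/mol by itself. In the 181 steps counted for this class the median correction is +13.7 kcal/mol, four in five from +12.1 kcal/mol to +15.3 kcal/mol; this step's correction lies inside that range. A margin of 1.6 kcal/mol around the electronic barrier plus 13.7 kcal/mol took in at least four in five of these steps: keep it for a further step. For this step the sum is 64.9 kcal/mol, the computed barrier 64.5 kcal/mol: a gap of 0.4 kcal/mol, inside the margin.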